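`C[Si](C)(C)[C@@H:4]1[C:7](=O)[CH:2]=[C:3]1OC(F)(F)F`

C7-C4 is the one bond that has to break in `C[Si](C)(C)[C@@H:4]1[C:7](=O)[CH:2]=[C:3]1OC(F)(F)F>>C[Si](C)(C)/[CH:4]=[C:3](/OC(F)(F)F)[CH:2]=[C:7]=O`. It joins the carbonyl carbon C7 to C4, the ring carbon that bears the trimethylsilyl group. No bond forms between atoms that were apart. The remaining changes lie in the bond orders along the chain: C7-C2 rises to a double bond, C3-C4 rises to a double bond, and C2-C3 drops to a single bond. C3 keeps the oxygen of its trifluoromethoxy group and C7 keeps its own oxygen, so the four-membered ring as drawn becomes an open chain with C7 at its end, doubly bonded to both C2 and oxygen.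

What class of step is this, read from the drawn structures? The step drawn here, read from left to right, is an electrocyclic ring opening of a cyclobutenone to a vinylketene.

At which level were the structures found? The saddle point and the minima on both sides were optimised at B3LYP-D3(BJ)/def2-SVP in the gas phase. Those same structures then served for single points at B3LYP/def2-SVP and at PBE0-D3(BJ)/def2-SVP. Two things are open: how far each of these single points shifts the barrier, and which value the barrier takes at each. Unless something else is named, an energy here is an electronic energy at B3LYP-D3(BJ)/def2-SVP in the gas phase, and a barrier is counted from the reactant at its lowest located minimum.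

What happens to the barrier at B3LYP/def2-SVP? Going from B3LYP-D3(BJ)/def2-SVP to B3LYP/def2-SVP//B3LYP-D3(BJ)/def2-SVP, in electronic energy in the gas phase, moves the barrier, counted from the reactant at its lowest located minimum, by 0.9 kcal/mol, which counts as about the same.

And at PBE0-D3(BJ)/def2-SVP? Going from B3LYP-D3(BJ)/def2-SVP to PBE0-D3(BJ)/def2-SVP//B3LYP-D3(BJ)/def2-SVP, in electronic energy in the gas phase, raises the barrier, counted from the reactant at its lowest located minimum, by 3.4 kcal/mol.

What, then, are the barriers themselves, taken in the same order with the geometry's own level at the head? Keeping the structures of the saddle point and of the minima on both sides as B3LYP-D3(BJ)/def2-SVP gave them, the barrier in electronic energy above the reactant at its lowest located minimum in the gas phase is 19.7 kcal/mol at B3LYP-D3(BJ)/def2-SVP, 20.6 kcal/mol at B3LYP/def2-SVP and 23.1 kcal/mol at PBE0-D3(BJ)/def2-SVP.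

The last question concerns the two sides of the step, and how they stand against each other in energy. The calculation has a reaction energy of -1.5 kcal/mol in electronic energy between the separate, relaxed molecules of the two sides at B3LYP-D3(BJ)/def2-SVP in the gas phase. Beside it stands a reaction energy of -1.8 kcal/mol in electronic energy between the separate, relaxed molecules of the two sides at B3LYP/def2-SVP//B3LYP-D3(BJ)/def2-SVP in the gas phase. The third value is a reaction energy of 4.1 kcal/mol in electronic energy between the separate, relaxed molecules of the two sides at PBE0-D3(BJ)/def2-SVP//B3LYP-D3(BJ)/def2-SVP in the gas phase.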